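`C[C:3]1(C)[C:7](=O)[CH:9]=[C:8]1c1cccnc1`

Start at C3 of `C[C:3]1(C)[C:7](=O)[CH:9]=[C:8]1c1cccnc1`: this ring carbon carries two methyl groups and no hydrogen. Its neighbour C7 is the ketone carbon, and the oxygen is the one group it carries outside the ring. C8, the other neighbour of C3, carries a pyridine ring, joined through the carbon two bonds away from the pyridine nitrogen. C9, between C8 and C7, carries one hydrogen. The whole step as drawn is `C[C:3]1(C)[C:7](=O)[CH:9]=[C:8]1c1cccnc1>>C[C:3](C)=[C:8](c1cccnc1)[CH:9]=[C:7]=O`. The step drawn here, read from left to right, is an electrocyclic ring opening of a cyclobutenone to a vinylketene.

The reactant has a four-membered ring of carbon atoms, running C3, C7, C9, C8 and back to C3. The double bond of the ring lies between C8 and C9, so the pyridine ring stands directly on an alkene carbon. The ketone carbon C7 is joined to the other alkene carbon, C9, and to the dimethyl carbon C3, which has four single bonds.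

One ring bond goes: C7-C3 breaks, and the four-membered ring is open from that point on. C7-C9 rises to a double bond. C8-C3 rises to a double bond. C9-C8 drops to a single bond. No group leaves or changes its carbon.

What is new in `C[C:3](C)=[C:8]([CH:9]=[C:7]=O)c1cccnc1` is an open chain with two fresh double bonds. C3 now bears its two methyl groups and a double bond to C8, which keeps the pyridine ring. C9 keeps its hydrogen, and C7 has become the central carbon of a ketene, with double bonds to C9 and to its oxygen.

B3LYP-D3(BJ)/def2-SVP, gas phase, for energies, geometries and harmonic frequencies alike; in this class one molecule passes through the saddle point, and both barriers count from the reactant at its lowest located minimum. Zero-point energy is what a molecule's vibrations keep at absolute zero; a barrier takes in its change from starting point to saddle point. The barrier goes from 27.8 kcal/mol in electronic energy to 26.1 kcal/mol with zero-point energy: by -1.7 kcal/mol. Four in five of 606 counted reactions of the class show a correction from -1.9 kcal/mol to -1.5 kcal/mol, median -1.7 kcal/mol. Taking 1.7 kcal/mol off the electronic barrier of each of these reactions gave the one with zero-point energy to within 0.2 kcal/mol in at least four cases in five: the margin to keep. 27.8 kcal/mol less 1.7 kcal/mol leaves 26.1 kcal/mol; computed: 26.1 kcal/mol; the gap, 0.0 kcal/mol, lies inside the margin.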